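Take the reaction as drawn: `C[O:4][C@H:8](C)[CH2:5][NH:6]N>>C[O:4][CH2:5][C@H:8](C)[NH:6]N`. In the reactant, C8 carries a methyl group, a hydrogen and the methoxy oxygen O4. Its neighbour C5 is a methylene carbon, and C5 carries N6, the inner nitrogen of the hydrazino group. What do you see in the product? The two groups have traded places across the bond between the two carbons: O4 is now bonded to C5, and N6 to C8. Which bonds change? C8-O4 breaks and C5-N6 breaks, while C8-N6 forms and C5-O4 forms. The reacting atoms form a ring of four atoms at the transition state.

What would you expect from these structures alone? The forecaster reasoned that nothing would drive the exchange strongly between two neutral molecules, so the transition state should stand near the middle of the path. It argued that all four bonds would be partly broken at once, and it expected a barrier on the order of the carbon-heteroatom bond strengths themselves. The two migrating groups were thought to differ. The forecaster reasoned that the nitrogen would bridge two carbons readily, whereas the ether oxygen should do so reluctantly. It expected C8-N6 to change before C8-O4, and it pictured a transition state with the nitrogen bridging. The path should then run in two stages, with the nitrogen bridging and the oxygen transfer coming next.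

Now follow the path. Throughout, energies are given in electronic energy at B3LYP-D3(BJ)/def2-SVP in the gas phase, unless something else is named, and a barrier is counted from the minimum at the reactant end of the path, and by bond order is meant the Wiberg bond order in the IAO basis. Keep your eye on C8 and N6. 1% into the stretch of the path in which the bonds change, the electronic energy at B3LYP-D3(BJ)/def2-SVP in the gas phase stands at 28.7 kcal/mol above the minimum at the reactant end of the path; C8-N6 is 2.22 Å long (bond order 0.05), C5-O4 is 2.41 Å long (0.01), C8-O4 is 1.69 Å long (0.81), C5-N6 is 1.45 Å long (0.98).

How high is the climb? The calculation gives an 84.0 kcal/mol barrier in electronic energy above the minimum at the reactant end of the path at ωB97M-V/def2-TZVP//B3LYP-D3(BJ)/def2-SVP in the gas phase. For the path itself you have an 84.6 kcal/mol barrier in electronic energy above the minimum at the reactant end of the path at B3LYP-D3(BJ)/def2-SVP in the gas phase. The blind forecast of 55.0 kcal/mol for the barrier in electronic energy above the minimum at the reactant end of the path at B3LYP-D3(BJ)/def2-SVP in the gas phase was 29.6 kcal/mol too low.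

Where does the transition state lie? The transition state lies at 49% of the stretch of the path in which the bonds change. The blind forecast that the transition state would be central holds: judged by how far the bond changes have come at the transition state, 49% on average (under 40% early, over 60% late), the transition state is central; the per cent of the stretch says where it lies on the way, which is another measure.

Do the bonds change together, or one after the other? Along the path C8-O4 changes before C5-N6, and along the path C8-N6 changes before C5-O4. For the pair at C8, the blind forecast that C8-N6 would change before C8-O4 along the path has the numbers leaning against it: they put C8-O4 ahead, though not by enough on every measure for a firm call. The forecast that the path would run in two stages does not hold: along the path the bonds change in one stage.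

Now look at N6 and its two carbon partners, C5 and C8. 51% into the stretch of the path in which the bonds change, the electronic energy at B3LYP-D3(BJ)/def2-SVP in the gas phase stands at 84.6 kcal/mol above the minimum at the reactant end of the path; C8-N6 is 1.64 Å long (bond order 0.71), C5-O4 is 2.29 Å long (0.15), C8-O4 is 2.32 Å long (0.11), C5-N6 is 1.61 Å long (0.73). At 51% of that stretch the path is not yet at its end: the energy there lies 83.8 kcal/mol above the minimum at the product end of the path. End to end, the calculation finds a 0.8 kcal/mol reaction energy in electronic energy between the minima at the two ends of the path at B3LYP-D3(BJ)/def2-SVP in the gas phase.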